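The forecaster could see the structures, the bonds that change, the level and the medium. It could see no number of the calculation. The reaction as drawn is `C[Si](C)(C)Oc1ccc[c:1]([N+:7]#[C-:3])c1>>C[Si](C)(C)Oc1ccc[c:1]([C:3]#[N:7])c1`. The step drawn here, read from left to right, is a rearrangement of an isocyanide to a nitrile. In the reactant a benzene ring carries a trimethylsiloxy group and, meta to it, the isocyano group. Ring carbon C1 is bonded to N7, which bears the formal positive charge, and the terminal carbon C3 bears the formal negative charge. In the product C1 is bonded to C3, and N7 stands at the end of a cyano group. C1-C3 forms and C1-N7 breaks. The trimethylsiloxy group stays on its ring carbon.

The forecaster pictured C1 sliding from one end of the isocyano group to the other through a triangular arrangement. It reasoned that a ring carbon should migrate over a lower barrier than a simple alkyl group would. The forecaster judged the trimethylsiloxy group too remote from C1 to have a strong effect on the barrier. The forecaster concluded that the barrier should be typical of aryl isocyanide isomerizations. At the top of the climb, C1 should sit roughly symmetrically between N7 and C3. C1-N7 should be clearly stretched, and C1-C3 should stand somewhat longer than C1-N7. The forecaster reasoned that the nitrile should be much the more stable isomer, so the transition state should resemble the reactant more than the product. It concluded that the position should be early.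

The level is ωB97M-V/def2-TZVP//B3LYP-D3(BJ)/def2-SVP in the gas phase and the energies are given in electronic energy, unless something else is named; a barrier is counted from the minimum at the reactant end of the path. The calculation gives a 37.2 kcal/mol barrier in electronic energy above the minimum at the reactant end of the path at ωB97M-V/def2-TZVP//B3LYP-D3(BJ)/def2-SVP in the gas phase. The blind forecast of 37.0 kcal/mol for the barrier in electronic energy above the minimum at the reactant end of the path at ωB97M-V/def2-TZVP//B3LYP-D3(BJ)/def2-SVP in the gas phase came out 0.2 kcal/mol too low, which counts as a hit. For the step as a whole there is a reaction energy in electronic energy between the minima at the two ends of the path at ωB97M-V/def2-TZVP//B3LYP-D3(BJ)/def2-SVP in the gas phase that comes to -19.7 kcal/mol.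

Next come the two bonds, beginning with the one that breaks. The path opens with C1-N7 measuring 1.38 Å at the reactant end of the path. The optimised structure at the top of the climb has C1-N7 measuring 1.79 Å at the transition state. The forecast of 1.85 Å for C1-N7 came out 0.06 Å too long, which counts as a hit. The new bond appears in the same structure, with C1-C3 measuring 1.64 Å. The forecast of 1.95 Å for C1-C3 came out 0.31 Å too long. This bond ends with C1-C3 measuring 1.44 Å at the product end of the path.

Charges and bond orders complete the account. The bond orders are of Wiberg's kind, in the IAO basis and the charges are IAO charges, at B3LYP-D3(BJ)/def2-SVP. The migrating carbon has a charge of 0.10 e on C1 at the reactant end of the path and a charge of 0.10 e on C1 at the transition state. The calculation assigns a charge of -0.10 e on N7 at the reactant end of the path and a charge of -0.18 e on N7 at the transition state. The terminal carbon has a charge of -0.08 e on C3 at the reactant end of the path and a charge of -0.07 e on C3 at the transition state. The two changing bonds carry a bond order of 0.69 for C1-C3 and a bond order of 0.44 for C1-N7. How far has each bond come? C1-C3 stands at 62% of its change in bond order, and C1-N7 stands at 60% of its change in bond order. On average the two forming and breaking bonds stand at 61% of their change in bond order. The blind forecast that the transition state would be early does not hold: the transition state is late.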